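How far along its path does the saddle point of this step lie, and where does that stand among steps of its own kind?

Begin at the reactant end of the path, before any bond has started to change, where the two molecules are still separate structures: `CC(C)[C:1](C)=[C:7]=O.[CH2:5]=[O:3]>>CC(C)[C@@:1]1(C)[C:7](=O)[O:3][CH2:5]1`.

As drawn, from left to right, this step is a [2+2] cycloaddition of a ketene with a carbonyl compound to a beta-lactone.

Take the two molecules in turn, atom by atom. The ketene is `CC(C)[C:1](C)=[C:7]=O`. Its reacting part is a straight run of three atoms: C1 is doubly bonded to C7, and C7 is doubly bonded to an oxygen that carries no label. C7 bears no group beyond these two neighbours. C1 bears two groups, a methyl group and an isopropyl group, and it has no hydrogen. The isopropyl group is joined to C1 through its central carbon, and that carbon has two methyl groups of its own, so the branching stands right next to C1.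

The carbonyl compound is formaldehyde, `[CH2:5]=[O:3]`. Here C5 is a methylene end with two hydrogens and no other group, and it is doubly bonded to O3. O3 has no other neighbour.

Now look at what has to change between the two ends of the path. Two bonds form: C1-C5 joins the carbon bearing the methyl and isopropyl groups to the methylene end, and C7-O3 joins the central ketene carbon to the oxygen of formaldehyde. No bond breaks outright. C1-C7 drops to a single bond, and C5-O3 drops to a single bond, so each molecule stays in one piece and its two labelled atoms stay joined.

Now read round the product, `CC(C)[C@@:1]1(C)[C:7](=O)[O:3][CH2:5]1`. Start at C1, go to C5, on to O3, on to C7 and back to C1: that is a ring of four atoms. C7 keeps its unlabelled oxygen as a carbonyl group and now also carries O3, which gives the ring its ester group. C5 remains a methylene group, now lying between C1 and O3. C1 now has four carbon neighbours, namely the methyl group, the isopropyl group, C5 and C7, and it is drawn as a stereocentre with one definite configuration.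

At B3LYP-D3(BJ)/def2-SVP in the gas phase: electronic energies, counted from the complex of the two partners; a bond's progress is the share made of its change in Wiberg bond order between the path's two ends.

26.9 kcal/mol is the barrier, -32.4 kcal/mol the reaction energy.

At the saddle point C1-C5 measures 2.17 Å (bond order 0.36) and C7-O3 measures 1.98 Å (bond order 0.30).

At the saddle point the two forming bonds have come 32% of their way on the mean; its class, 342 steps computed alike, has a median of 34%, with eight of ten from 29% to 41%: this step lies inside that span.

Cut in two at their median reaction energy, -30.7 kcal/mol, these steps part so: the more downhill half has its saddle points at a median of 32%, the other half at 36%: 4 points apart, the more downhill half the less far along, but step by step the tie is weak (a correlation of +0.33 between reaction energy and progress; under +0.50): in this class the two halves do not part clearly; this step is of the more downhill half.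

Three classes computed alike, in the order of their median reaction energies, each with that median and with the median of how far the bonds have come at its saddle points: 145 steps of the kind a 1,3-dipolar cycloaddition of an azide to an alkyne: -66.6 kcal/mol, 22%; this step's own class, 342 steps: -30.7 kcal/mol, 34%; 409 steps of the kind a retro-hetero-Diels-Alder loss of carbon dioxide from a 3,6-dihydro-2-pyranone to a diene: -0.4 kcal/mol, 53%.

Within 7 points of the median of this step's class: there lie eight of ten or more of its steps, and so much a next step of the class has to allow for.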